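In `N[C:2](=O)[NH:5]N[C:1](N)=[O:6]` two urea units are joined by a single bond between one nitrogen of each, and every carbonyl carbon carries an unsubstituted amino group. The two urea units are identical as drawn, and the labels alone tell them apart. The product of the step is `N[C:2](=O)[O:6][C:1]1(N)N[NH:5]1`. Steps of two public data sets, computed anew, with the same pattern of forming, breaking and order-changing bonds between the same elements make up its class.

On one side of the reactant stands C1, a carbonyl carbon with a double bond to O6, an amino group and a single bond to the unlabelled nitrogen. On the other side stands C2, a carbonyl carbon with its own oxygen, an amino group and a single bond to N5. N5 bears one hydrogen and is bonded to the unlabelled nitrogen, which also bears one hydrogen and links N5 to C1. The chain from O6 through C1, the unlabelled nitrogen and N5 to C2 therefore has five atoms. Two bonds form in this step: N5-C1 and C2-O6. N5-C2 breaks, and C1-O6 drops to a single bond. In the drawn structures every hydrogen stays on its atom. At the saddle point the reacting atoms C1, O6, C2 and N5 form a ring of four atoms.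

The product has a diaziridine ring of three atoms, closed by N5-C1, and a carbamate ester linkage, made by C2-O6. C1 now bears an amino group, O6 and the two ring nitrogens, while C2 bears its carbonyl oxygen, its amino group and O6.

On geometries from B3LYP-D3(BJ)/def2-SVP throughout: electronic energies in the gas phase, with barriers from the minimum at the reactant end of the path. This step's barrier is 88.5 kcal/mol at M06-2X/def2-TZVP and 87.7 kcal/mol at ωB97M-V/def2-TZVP: it moves by -0.8 kcal/mol. For that change the class's median is -0.6 kcal/mol over 96 steps computed alike; eight of ten lie between -2.4 kcal/mol and +0.5 kcal/mol; this step lies inside that span. What to allow for on a next step of this class computed alike: 1.8 kcal/mol around the barrier at M06-2X/def2-TZVP with the class's median added, as in eight of ten or more of these steps. For this step too the sum came within the allowance: 87.9 kcal/mol, 0.2 kcal/mol from its barrier at ωB97M-V/def2-TZVP; without the median added the miss is 0.8 kcal/mol; this step is itself among the 96 steps counted.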